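The question: for the step `c1cccc(c1)-n1n[n+]([c:8]([Cl:6])c1Cl)[O-].c1(cc[c:4]([O-:1])cc1)F>>Fc1cc[c:4]([O:1][c:8]2[n+](nn(-c3ccccc3)c2Cl)[O-])cc1.[Cl-:6]`, how high is the barrier, and what does that number mean?

Bond C8-O1 has to form and bond C8-Cl6 has to break. The substrate contains a ring of five atoms, three nitrogens and two carbons; C8 is one of those carbons, bears Cl6 and is bonded to the ring nitrogen that carries the oxide oxygen and the formal positive charge. The neighbouring ring carbon bears a second chlorine, and the phenyl group stands on the nitrogen next to that carbon. O1 is the negatively charged oxygen of the 4-fluorophenoxide, bonded to C4. In the products O1 is bonded to C8, and Cl6 is a chloride anion. What happens here is an attack of an anionic nucleophile at a halogen-bearing aromatic carbon.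

Three questions are open. How high is the saddle point? What becomes of that number when the kind of energy changes? What becomes of it when the zero of the count changes?

For what comes next, counting starts at the separated molecules, with gas-phase electronic energy, where nothing else is named. OrbMol v2 (a neural network potential) yielded the structures and energies. Bare electronic energy comes first: the step has a barrier that comes to 5.1 kcal/mol in electronic energy above the separated molecules. One starting conformer underlies the barrier.

Free energy is the next kind. Its treatment of soft vibrations places each vibration between an oscillator and a free rotor: the softer the vibration, the closer to the rotor. Free energy (1 atm, 298 K, low modes treated after Grimme) instead of electronic energy raises the barrier counted from the separated molecules by 13.8 kcal/mol. The step then has a barrier that comes to 18.9 kcal/mol in free energy above the separated molecules.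

Now the zero of the count. From the two partners' complex the electronic barrier is 21.4 kcal/mol higher than from the isolated molecules. The same saddle point then has a barrier that comes to 26.5 kcal/mol in electronic energy above the complex of the two partners. Its free-energy counterpart is a barrier that comes to 26.4 kcal/mol in free energy above the complex of both partners.

Where does the step lead? The step has a reaction energy of -23.6 kcal/mol in electronic energy between the two end minima, with the products still together as one complex (a count from the complex of the reactants, not from the isolated molecules). The potential stands in for ωB97M-V with def2-TZVPD. To match DFT on similar steps, the energy of the saddle point was lowered by three tenths of a kcal/mol.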